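How far does the barrier of a step like this one move between two kinds of calculation, and what do I allow for on the next step of its kind?

Let us begin with the drawing and with what sits at each reacting atom: `C[C:7](=[O:9])[CH:10]=[C:2]=[O:5].Brc1ccc([C:4]#[CH:6])cc1>>C[c:7]1[o:9][c:4](-c2ccc(Br)cc2)[cH:6][c:2](=[O:5])[cH:10]1`. As drawn, from left to right, this step is a [4+2] cycloaddition of an alpha-oxoketene with an alkyne to a 4H-pyran-4-one.

Take the alpha-oxoketene, `C[C:7](=[O:9])[CH:10]=[C:2]=[O:5]`, along its chain. C7 bears the methyl group and holds O9 as a ketone oxygen. Its neighbour C10 carries one hydrogen and links C7 to C2. C2 is the ketene carbon: it carries no hydrogen, and it has a double bond to C10 and a double bond to O5. The alkyne, `[CH:6]#[C:4]c1ccc(Br)cc1`, is a terminal one. C4 bears the para-bromophenyl ring, C6 bears one hydrogen, and a triple bond joins them. The bromine stands on that ring and takes part in no bond that changes.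

Now the bonds. Two bonds form, both between the molecules: O9-C4 forms, joining the ketone oxygen to the alkyne carbon with the ring on it, and C2-C6 forms, joining the ketene carbon to the alkyne carbon with the hydrogen. Within the alpha-oxoketene, O9-C7 drops to a single bond, C7-C10 rises to a double bond, and C10-C2 drops to a single bond. Within the alkyne, C4-C6 drops to a double bond.

The product holds a new six-membered ring. O9 is its ring oxygen, flanked by C7 with the methyl group and C4 with the bromophenyl ring, and C2, across the ring from O9, bears O5 as a ring ketone.

The geometries come from B3LYP-D3(BJ)/def2-SVP; the barriers, electronic energies in the gas phase, count from the separated molecules. The barrier of this step: 17.0 kcal/mol at B3LYP/def2-SVP; 10.8 kcal/mol at B3LYP-D3(BJ)/def2-SVP; the move, -6.2 kcal/mol. For that change the class's median is -5.9 kcal/mol over 47 steps computed alike; eight of ten lie between -7.9 kcal/mol and -5.5 kcal/mol; this step lies inside that span. The barrier at B3LYP/def2-SVP with the class's median added came within 2.0 kcal/mol of the barrier at B3LYP-D3(BJ)/def2-SVP in eight of ten or more of these steps: allow for as much on a next step of the class. Held against this step: the sum, 11.1 kcal/mol, lies 0.3 kcal/mol from the barrier at B3LYP-D3(BJ)/def2-SVP, 10.8 kcal/mol: inside the allowance. This step's barrier is better taken from ωB97M-V/def2-TZVP, which on the same geometries gives 19.9 kcal/mol.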